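In `C=[CH:2][N:9](C)C.[H]/[N:5]=[CH:3]/N>>C=[CH:2][NH:5][C@H:3](N)[N:9](C)C` the bonds to be made are N9-C3 and C2-N5, and the bond to be broken is N9-C2. The steps of its class are taken from two public data sets and computed anew: those in which the same pattern of bonds between the same elements forms, breaks and changes in order.

Which molecules carry these atoms? One is a vinyl amine. Its nitrogen N9 is bonded to three carbons: two methyl groups and the vinyl carbon C2. C2 carries one hydrogen and is double-bonded to a terminal methylene group. The other molecule is formamidine. Its carbon C3 carries one hydrogen and an amino group and is double-bonded to N5, and N5 carries one hydrogen.

What changes at the nitrogen of the vinyl amine? N9-C2 breaks and N9-C3 forms. The two methyl groups stay on N9 as drawn, so the dimethylamino group changes its carbon partner.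

What changes at the other nitrogen? C2-N5 forms, and C3-N5 drops to a single bond. No bond to hydrogen changes. The double bond between C2 and its methylene end stands on both sides of the arrow, and so does the bond between C3 and its amino group.

How are the reacting atoms linked at the saddle point? There N9, C2, N5 and C3 form a ring of four atoms. Its four sides are the two bonds that the reactants bring, N9-C2 and C3-N5, and the two new bonds, N9-C3 and C2-N5.

What is new in the product? The two molecules are now one open chain. C3 bears a hydrogen, the amino group, the dimethylamino group and N5, four different groups, and the structure is drawn with one defined configuration there. N5 bears a hydrogen, the vinyl group and C3.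

Both barriers are electronic energies in the gas phase, counted from the separated molecules, on geometries from B3LYP-D3(BJ)/def2-SVP. At M06-2X/def2-TZVP this step's barrier is 58.8 kcal/mol, at ωB97M-V/def2-TZVP 58.8 kcal/mol: a move by 0.0 kcal/mol. Of its class 106 steps are computed alike: for them that move has a median of -0.8 kcal/mol, and eight of ten lie between -1.7 kcal/mol and 0.0 kcal/mol: this step lies at the upper edge of that span. What to allow for on a next step of this class computed alike: 0.9 kcal/mol around the barrier at M06-2X/def2-TZVP with the class's median added, as in eight of ten or more of these steps. This step's own sum, 58.0 kcal/mol, misses its barrier at ωB97M-V/def2-TZVP by 0.8 kcal/mol: within the allowance; with nothing added the two barriers lie 0.0 kcal/mol apart; this step is one of the 106 steps counted.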